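`O=[C:2]1[O:5][CH2:6][C@H:7]1OC(F)(F)F>>O=[C:2]=[O:5].FC(F)(F)O[CH:7]=[CH2:6]`

`O=[C:2]1[O:5][CH2:6][C@@H:7]1c1ncco1>>O=[C:2]=[O:5].c1coc([CH:7]=[CH2:6])n1`

Read from left to right, both reactions drawn here are of one class: each is a loss of carbon dioxide from a beta-lactone ([2+2] cycloreversion to an alkene).

Same core in the trifluoromethoxy member and the oxazol-2-yl member: a four-membered ring made of C2, O5, C6 and C7. C2 is the carbonyl carbon, with its oxygen outside the ring. O5 is the ring oxygen, joined to C2 and to the methylene carbon C6. C7 carries one hydrogen and closes the ring back to C2. Bond changes, the same for both: C7-C2 breaks and C6-O5 breaks, and no bond forms between atoms that were apart. Of the two ring bonds left, C7-C6 rises to a double bond and O5-C2 rises to a double bond. The molecule comes apart into carbon dioxide, made of C2, O5 and the carbonyl oxygen, and an alkene with C6 as its methylene end and C7 as its substituted end.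

The one change is the group on C7, directly on an atom that loses a bond. In the trifluoromethoxy member it is bound through oxygen, and that oxygen carries a carbon with three fluorines. In the oxazol-2-yl member it is a five-membered ring holding one oxygen and one nitrogen, bound to C7 through the ring carbon between those two atoms. The group stays on C7 in the alkene.

The numbers compared are barriers at B3LYP-D3(BJ)/def2-SVP in the gas phase; the geometries come from B3LYP-D3(BJ)/def2-SVP for both kinds of energy, the harmonic frequencies from the same level; a gap is called only where it is larger than 1.0 kcal/mol; for either member a barrier is the height above the reactant at its lowest located minimum; the free energies are for 298.15 K, each molecule taken as an ideal gas at 1 atm. In electronic energy the barrier is 43.1 kcal/mol for the trifluoromethoxy member and 36.9 kcal/mol for the oxazol-2-yl member, a gap of 6.2 kcal/mol with the oxazol-2-yl member as the lower. In free energy, the trifluoromethoxy member has a barrier of 40.1 kcal/mol and the oxazol-2-yl member one of 33.9 kcal/mol; between the two lies a gap of 6.2 kcal/mol, the oxazol-2-yl member being the lower. The barriers move by -3.0 kcal/mol for the trifluoromethoxy member and by -3.0 kcal/mol for the oxazol-2-yl member between electronic energy and free energy; the gap, the oxazol-2-yl member's barrier less the trifluoromethoxy member's, stays at -6.2 kcal/mol: unchanged to the tenth. Among 196 counted pairs that 106 reactions of the class form, 3.1 kcal/mol is the median size of a barrier's move and 0.3 kcal/mol that of a gap's; eight of ten gaps move by 0.7 kcal/mol or less; where the gap is called in electronic energy, in 151 pairs, the order holds in free energy in 142, turns in none and is too close to call in 9; this pair is one of those counted. If a further pair of this class is in question, take the gap in electronic energy as the estimate of the gap in free energy, usually to within 0.7 kcal/mol; a single barrier is another matter: its median move, 3.1 kcal/mol, is at least twice the gap's, 0.3 kcal/mol; what is counted is what the change of the kind of energy does to a pair's gap, not the error of the harmonic treatment. This pair's gap moves by 0.0 kcal/mol, within the allowance of 0.7 kcal/mol; the oxazol-2-yl member has the lower barrier in electronic energy and in free energy alike: the order holds.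

How often such an estimate holds was counted on some computed cases of the class; for further cases it may hold less often.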